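`C[N+:9](C)([C@@H:3](C1OCCO1)[CH:2]=[CH2:5])[O-:1]`

C5-O1 has to form and C3-N9 has to break in `C[N+:9](C)([C@@H:3](C1OCCO1)[CH:2]=[CH2:5])[O-:1]>>C[N:9](C)[O:1][CH2:5]/[CH:2]=[CH:3]\C1OCCO1`. The step drawn here, read from left to right, is a [2,3]-Meisenheimer rearrangement of an allylic amine oxide.

What stands at the nitrogen end of the reactant, `[CH2:5]=[CH:2][C@H:3](C1OCCO1)[N+:9](C)(C)[O-:1]`? N9 carries a formal positive charge, two methyl groups and the bonds to O1 and C3. O1 is bonded to N9 alone and carries a formal negative charge.

What stands on the carbon chain? C3 is a stereocentre with one hydrogen, and besides N9 it bears C2 and a ring substituent. C2 is joined to C5 by a double bond, and C5 is a methylene end.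

What is the ring substituent? It is a cyclic acetal: a five-membered ring of three carbons and two oxygens, attached through the carbon that lies between the two oxygens.

What is new in the product, `C[N:9](C)[O:1][CH2:5]/[CH:2]=[CH:3]\C1OCCO1`? The formal charges are gone, and O1 now links N9 to C5. C5-C2 drops to a single bond, and C2-C3 rises to a double bond, drawn with C5 and the acetal ring on the same side.

Barriers from the reactant at its lowest located minimum, in electronic energy, in the gas phase, on geometries optimised at B3LYP-D3(BJ)/def2-SVP.

Between B3LYP-D3(BJ)/def2-SVP and ωB97M-V/def2-TZVP this step's barrier moves by +10.7 kcal/mol: from 15.0 kcal/mol to 25.7 kcal/mol. In its class 91 steps are computed alike, median move +10.7 kcal/mol; eight of ten of those steps lie between +8.9 kcal/mol and +11.9 kcal/mol: this step lies inside that span. For a next step computed alike expect the barrier at ωB97M-V/def2-TZVP within 1.8 kcal/mol of its barrier at B3LYP-D3(BJ)/def2-SVP plus the class's median: for eight of ten or more of the counted steps the allowance was enough. By themselves this step's two barriers differ by 10.7 kcal/mol; the median puts the sum at 25.7 kcal/mol, a distance of 0.0 kcal/mol: within the allowance. The 91 steps counted include this step.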